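The bonds at stake can be read from the labelled reaction `COC(=O)[C:8]([C:1](C(=O)N(C)C)=[CH2:9])=[N+:2]=[N-:6]>>COC(=O)[C:8]1=[C:1](C(=O)N(C)C)[CH2:9][N:6]=[N:2]1`. One new bond closes the ring: C9-N6. Within the carbon chain, C1-C8 rises to a double bond and C9-C1 drops to a single bond; next to the chain, C8-N2 also drops to a single bond. N2 and N6 stay joined on both sides of the arrow. On the left, C8 carries the ester group and the diazo unit, with N2 bonded to C8 and N6 at the end of the unit; C1 carries the dimethylamide group and is doubly bonded to the methylene end, C9. On the right, C8, C1, C9, N6 and N2 make up a five-membered ring, so the end nitrogen N6 is now bonded to the methylene carbon C9.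

The step drawn here, read from left to right, is a 1,5-electrocyclisation of a vinyldiazo compound to a 3H-pyrazole.

The saddle point and the minima on both sides were optimised at B3LYP-D3(BJ)/def2-SVP in the gas phase; the energies at B3LYP/6-31G(d) and PBE0-D3(BJ)/def2-TZVP are single points on those structures. What does a change of level do to the barrier of this one saddle point? How high is that barrier at each level? And where do the two sides of the arrow lie relative to each other at each level? Which of the levels is right is a matter these calculations leave open, and the discussion concerns this step alone.

As the convention for this discussion, what follows is electronic energy at B3LYP-D3(BJ)/def2-SVP in the gas phase wherever nothing else is named, with each barrier counted from the reactant at its lowest located minimum.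

The shifts come ahead of the barriers themselves. Set against B3LYP-D3(BJ)/def2-SVP, B3LYP/6-31G(d)//B3LYP-D3(BJ)/def2-SVP moves the barrier, counted from the reactant at its lowest located minimum, by 0.7 kcal/mol, which counts as about the same, both in electronic energy in the gas phase. For the remaining single-point level, set against B3LYP-D3(BJ)/def2-SVP, PBE0-D3(BJ)/def2-TZVP//B3LYP-D3(BJ)/def2-SVP moves the barrier, counted from the reactant at its lowest located minimum, by 0.6 kcal/mol, which counts as about the same, both in electronic energy in the gas phase.

Now the barriers themselves, beginning with the level of the geometry. With the saddle point and the minima on both sides kept as optimised at B3LYP-D3(BJ)/def2-SVP, the barrier in electronic energy above the reactant at its lowest located minimum in the gas phase comes to 26.0 kcal/mol at B3LYP-D3(BJ)/def2-SVP, 25.3 kcal/mol at B3LYP/6-31G(d) and 25.4 kcal/mol at PBE0-D3(BJ)/def2-TZVP.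

The remaining question concerns the ring on the right of the arrow and the open-chain reactant on the left. For this pair, the calculation arrives at a reaction energy in electronic energy between the separate, relaxed molecules of the two sides at B3LYP-D3(BJ)/def2-SVP in the gas phase that comes to -3.2 kcal/mol. Next comes a reaction energy in electronic energy between the separate, relaxed molecules of the two sides at B3LYP/6-31G(d)//B3LYP-D3(BJ)/def2-SVP in the gas phase that comes to -6.4 kcal/mol. The last entry for the pair is a reaction energy in electronic energy between the separate, relaxed molecules of the two sides at PBE0-D3(BJ)/def2-TZVP//B3LYP-D3(BJ)/def2-SVP in the gas phase that comes to -8.5 kcal/mol.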